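`C[C:6]1(C)[C:8](=O)[CH2:7][C@@H:9]1N`

Two methyl groups sit on C6, an amino group and a hydrogen on C9, a carbonyl oxygen on C8 and two hydrogens on C7, in the reaction as drawn: `C[C:6]1(C)[C:8](=O)[CH2:7][C@@H:9]1N>>C[C:6](C)=[CH:9]N.O=[C:8]=[CH2:7]`. Two carbon-carbon bonds break and two carbon-carbon single bonds become double bonds: this step and the other members of its class, steps that start from one molecule, taken from two public data sets and computed anew, share this pattern of bonds. For the class it counts which bonds change and which of them share an atom, nothing else in the molecule; no member has more than 10 non-hydrogen atoms.

The reactant `C[C:6]1(C)[C:8](=O)[CH2:7][C@@H:9]1N` is a cyclobutanone, a four-membered carbon ring whose members run C6, C8, C7, C9 and back to C6. C6 is a quaternary carbon bonded to the carbonyl carbon C8 and to C9, the carbon that carries the amino group; C7 is the ring methylene, bonded to C8 and C9. C9 is drawn as a stereocentre. The bonds C6-C8 and C9-C7 are opposite edges of the ring, sharing no atom, and both break, which gives two molecules from one. C6-C9 rises to a double bond in the enamine `C[C:6](C)=[CH:9]N`, whose C6 end bears the two methyl groups and whose C9 end bears the amino group and one hydrogen. C7-C8 rises to a double bond in the ketene `[CH2:7]=[C:8]=O`, where C8 carries the oxygen and C7 its two hydrogens. The stereocentre at C9 is gone in the enamine.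

Geometries from B3LYP-D3(BJ)/def2-SVP; on them electronic energies in the gas phase, barriers from the minimum at the reactant end of the path. At M06-2X/def2-TZVP this step's barrier is 36.6 kcal/mol, at ωB97M-V/def2-TZVP 38.7 kcal/mol: a move by +2.1 kcal/mol. Among the 67 steps of its class computed alike the median move is +2.1 kcal/mol; between -0.6 kcal/mol and +3.0 kcal/mol lie eight of ten: this step lies inside that span. The class moves by +2.1 kcal/mol in the median, by less than its allowance; on a single step the median may help or not; for a next step computed alike expect the barrier at ωB97M-V/def2-TZVP within 2.7 kcal/mol of its barrier at M06-2X/def2-TZVP plus the class's median: it held in eight of ten or more of these steps. Taken as it is, this step's barrier at M06-2X/def2-TZVP misses the one at ωB97M-V/def2-TZVP by 2.1 kcal/mol; the class's median added gives a sum of 38.7 kcal/mol, 0.0 kcal/mol away: within the allowance. This step is itself among the 67 steps counted.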